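In `CC(=O)OC[C:5](=[C:7]=[O:6])[C:8](C)=[O:3].C[C:9]#[CH:10]>>CC(=O)OC[c:5]1[c:7](=[O:6])[c:9](C)[cH:10][o:3][c:8]1C` the ketene carbon C7, double-bonded to O6, stands on C5. That same C5 carries an acetyl group, whose carbon C8 holds O3 and a methyl group, and a methylene with an acetate ester on it. On the alkyne, C9 bears a methyl group and the terminal C10 a hydrogen. O3 is joined to C8, C8 to C5 and C5 to C7, so O3 and C7 stand at the two ends of a chain of four atoms. The two bonds that form are O3-C10 and C7-C9, and they join those ends to the two alkyne carbons. As drawn, from left to right, this step is a [4+2] cycloaddition of an alpha-oxoketene with an alkyne to a 4H-pyran-4-one.

The forecaster reasoned that C7 was the most electrophilic atom in the system. It reasoned that the conjugated acyl group at C5 activated C7 further. The methyl group was expected to make C9 the slightly more nucleophilic alkyne carbon, which is probably a mistake: a methyl group usually makes the far carbon, here C10, the more nucleophilic one. The forecaster expected positive character developing at C10 to draw in O3. From the structures C7-C9 should therefore run ahead of O3-C10 at the transition state. The forecaster pictured the oxygen closing onto C10 in a second phase behind the saddle. The path should then have two stages through a single transition state. The forecaster expected a central transition state overall, since O3-C10 would lag C7-C9. The forecaster thought that the stiff triple bond would make the alkyne a poor partner, and it thought that the alpha-oxoketene would be unusually reactive. The barrier was expected to come from a balance of the two.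

Now the path itself. The level is B3LYP-D3(BJ)/def2-SVP in the gas phase and the energies are given in electronic energy, unless something else is named; a barrier is counted from the complex of the two partners. The bond orders are of Wiberg's kind, in the IAO basis. The pairs to watch are O3 with C10 and C7 with C9. At 2% of the stretch of the path in which the bonds change the electronic energy at B3LYP-D3(BJ)/def2-SVP in the gas phase is 16.7 kcal/mol above the complex of the two partners, with O3-C10 at 2.44 Å (bond order 0.04), C7-C9 at 2.49 Å (0.08).

Where does the transition state lie? The transition state lies at 35% of the stretch of the path in which the bonds change. The blind forecast that the transition state would be central does not hold: judged by how far the bond changes have come at the transition state, 27% on average (under 40% early, over 60% late), the transition state is early; the per cent of the stretch says where it lies on the way, which is another measure.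

How high does that saddle stand? The calculation gives a barrier of 31.7 kcal/mol in electronic energy above the complex of the two partners at ωB97M-V/def2-TZVP//B3LYP-D3(BJ)/def2-SVP in the gas phase, beside a barrier of 25.7 kcal/mol in electronic energy above the complex of the two partners at B3LYP-D3(BJ)/def2-SVP in the gas phase. The blind forecast of 27.0 kcal/mol for the barrier in electronic energy above the complex of the two partners at B3LYP-D3(BJ)/def2-SVP in the gas phase was 1.3 kcal/mol too high, which counts as a hit.

Do O3-C10 and C7-C9 change together or one after the other? The blind forecast that C7-C9 would change before O3-C10 along the path has the numbers leaning for it: the bond orders put C7-C9 ahead, though the lead is not wide enough on every measure for a firm call. Now the shape of the path. The forecast that the path would run in two stages does not hold: along the path the bonds change in one stage.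

On the descent the pairs C7 with C9 and O3 with C10 come back into view. At 48% of the stretch of the path in which the bonds change the electronic energy at B3LYP-D3(BJ)/def2-SVP in the gas phase is 22.1 kcal/mol above the complex of the two partners, with O3-C10 at 2.08 Å (bond order 0.38), C7-C9 at 1.83 Å (0.60). The point at 48% of that stretch is not the path's end: its energy stands 80.5 kcal/mol above the minimum at the product end of the path. The step has a reaction energy in electronic energy between the minima at the two ends of the path at B3LYP-D3(BJ)/def2-SVP in the gas phase that comes to -58.4 kcal/mol.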